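Notes to self on one step, drawn with labels: `c1cc([N+](=O)[O-])oc1/[CH:3]=[CH:4]/C(=O)c1occc1.[CH:2]1=[CH:1][CH:5]=[CH:8]C1.c1c(Nc2c(c(=O)c2Nc2ccccc2)=O)cccc1>>[CH:1]1[C@H:2]2[C@@H:3]([C@H:4]([C@@H:8]([CH:5]=1)C2)C(=O)c1occc1)c1oc([N+](=O)[O-])cc1.c1ccc(cc1)Nc1c(c(c1=O)=O)Nc1ccccc1`

First look at these structures: the forecaster judged the diphenylsquaramide a bystander that would stay unchanged and grip the ketone oxygen through weak contacts from its two hydrogens on nitrogen. It reasoned that the substrate was pulled in two opposing ways. The ketone should make C3 electrophilic, and the nitrofuryl ring on C3 should make C4 electrophilic. The forecaster expected these two effects to cancel in part, so it expected a smaller imbalance between the new bonds than in a simple enone. The contact at the carbonyl was thought to amplify the ketone's pull. The forecaster concluded that C3-C2 should be the shorter of the two at the saddle point, with C4-C8 longer but clearly engaged.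

The forecaster argued that a reactive diene and a doubly activated substrate should keep the intrinsic barrier down. Further polarization of the substrate by the squaramide should help too. It pictured the diene lying against the substrate in the reference minimum, and it reasoned that this association would leave the barrier unreduced. Loss of conjugation between the enone and the nitrofuryl ring should add some cost.

Now the drawing itself. This is a Diels-Alder reaction of an unsaturated carbonyl compound with a thiourea or squaramide beside it. Two bonds form, C3-C2 and C4-C8. C4-C3 becomes a single bond, and so do C2-C1 and C5-C8, while C1-C5 turns into a double bond. In the product C2 and C8 are linked through one carbon, the methylene of the old cyclopentadiene ring. The diphenylsquaramide appears unchanged on both sides.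

Then the energies. Convention for all of them: the scale is gas-phase electronic energy, from the minimum at the start of the path; at the reactant end the molecules lie together as one complex. The source of energies and structures is a neural network potential, OrbMol v2. The potential was trained to match ωB97M-V in def2-TZVPD. A small network taught on similar steps at the potential's target DFT level corrected both geometries and energies. The calculation puts the climb at a barrier that comes to 16.0 kcal/mol. The blind forecast of 13.0 kcal/mol for the barrier proved 3.0 kcal/mol too low. For the step as a whole it has a -20.5 kcal/mol reaction energy from one end of the path to the other, the products staying together as one complex. The barrier starts from a single arrangement and conformer of the partners, and a lower one is not ruled out.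

Now how far the bonds have come. The bond orders are Wiberg's, by GFN2-xTB. The substrate's double bond and the diene's double bond at C2 show a C4-C3 bond order of 1.38 in the transition state and a C2-C1 bond order of 1.40. The diene's other double bond and the bond joining the two come in at a C5-C8 bond order of 1.51 and a C1-C5 bond order of 1.39. The two new bonds carry a C3-C2 bond order of 0.39 and a C4-C8 bond order of 0.20.

Lengths to finish. The finished ring gives the yardstick, with C3-C2 of length 1.57 Å at the path's product end and C4-C8 measuring 1.58 Å at the end of the path. Take the new bond at C2, with C3-C2 measuring 2.05 Å at the saddle point. The guess of 2.08 Å for C3-C2 ended up 0.03 Å too long. The other new bond remains, with C4-C8 at 2.44 Å in the transition structure. The forecast of 2.58 Å for C4-C8 proved 0.14 Å too long. A hydrogen bond that is not drawn joins a hydrogen on nitrogen of the diphenylsquaramide to a carbonyl oxygen at all three points. Not drawn is a hydrogen bond at all three points, from another hydrogen on nitrogen of the diphenylsquaramide to a carbonyl oxygen. The carbonyl group on the alkene lies under the diene (endo), and the other approach is not told here.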